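When `[CH:9]#[N+:8][NH-:5]` adds to `C[C:7]#[C:4]c1cccc(C#N)c1`, which carbon of the triple bond takes which end of the three-atom chain, and what does each pairing look like at its transition state?

The answer starts from the drawn atoms. In the first molecule, C9 carries one hydrogen and a triple bond to N8; N8 has a positive formal charge, and N5, bonded to it, carries one hydrogen and a negative formal charge. In the second molecule, C4 and C7 share a triple bond; C7 carries the methyl group and C4 the cyanophenyl ring. The cyano group is drawn alike on both sides. C9 and N5 are the ends of the chain, and each must bond to one of C4 and C7, so a ring of five atoms closes in either case. Two pairings are open.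

On path 2, C9-C4 and N5-C7 form, as in `[CH:9]#[N+:8][NH-:5].C[C:7]#[C:4]c1cccc(C#N)c1>>C[c:7]1[nH:5][n:8][cH:9][c:4]1-c1cccc(C#N)c1`. The product is `C[c:7]1[nH:5][n:8][cH:9][c:4]1-c1cccc(C#N)c1`, and a walk round its ring meets C7, N5, N8, C9 and C4 in that order. On path 1, C9-C7 and N5-C4 form, as in `[CH:9]#[N+:8][NH-:5].C[C:7]#[C:4]c1cccc(C#N)c1>>C[c:7]1[cH:9][n:8][nH:5][c:4]1-c1cccc(C#N)c1`. The product is `C[c:7]1[cH:9][n:8][nH:5][c:4]1-c1cccc(C#N)c1`, and its ring reads C7, C9, N8, N5 and C4. In both products, N5 and C9 each keep their hydrogen, and the two substituents stay where they were, the methyl group on C7 and the cyanophenyl ring on C4.

What does each transition state look like? What barrier does each path have from the common start? Where do the two transition states differ, and what separates the two products?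

Take the new bonds to begin with. The charges are IAO charges and the bond orders are of Wiberg's kind, in the IAO basis, at B3LYP-D3(BJ)/def2-SVP. At the transition state of either path, the reacting atoms form a ring of five atoms. Which new bond has come further on path 2? C9-C4 has covered 17% of the way to its product bond order at the transition state of path 2, and N5-C7 has covered 16% of the way to its product bond order. At the transition state of path 2, C9-C4 and N5-C7 are about equally far along. And on path 1? C9-C7 has covered 18% of the way to its product bond order at the transition state of path 1, and N5-C4 has covered 14% of the way to its product bond order. C9-C7 and N5-C4 are about equally far along at the transition state of path 1. Where do these points stand on the way from start to product? The transition state is early in both paths.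

The barriers come next; the setting, unless another is named: electronic energy, ωB97M-V/def2-TZVP//B3LYP-D3(BJ)/def2-SVP, the gas phase, with a barrier measured from the separated molecules. Both paths start from the same two separated molecules. How high does each transition state stand above them? The barrier in electronic energy above the separated molecules at ωB97M-V/def2-TZVP//B3LYP-D3(BJ)/def2-SVP in the gas phase on path 2, 10.5 kcal/mol, and that on path 1, 10.5 kcal/mol, are about the same. Set side by side, the barrier in electronic energy above the separated molecules at ωB97M-V/def2-TZVP//B3LYP-D3(BJ)/def2-SVP in the gas phase of path 1 and that of path 2 lie 0.0 kcal/mol apart, which counts as about the same. For the verdict, path 2 and path 1 lie too close to name a winner.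

Where, then, do the transition states differ? At the two ends of the chain, the two paths are about the same in the charge on C9 and the charge on N5, all at the transition state. The two carbons of the triple bond remain to be looked at. Path 2 shows -0.10 e on C4 at the transition state of path 2 and 0.00 e on C7. Path 1 shows -0.06 e on C4 at the transition state of path 1 and -0.04 e on C7.

The two paths end in different products. The reaction energy in electronic energy between the separate, relaxed molecules of the two sides at ωB97M-V/def2-TZVP//B3LYP-D3(BJ)/def2-SVP in the gas phase on path 1, -107.5 kcal/mol, is higher than that on path 2, -109.5 kcal/mol. One further comparison concerns the barriers: the barrier in electronic energy above the separated molecules at B3LYP-D3(BJ)/def2-SVP in the gas phase on path 2, 7.8 kcal/mol, and that on path 1, 7.3 kcal/mol, are about the same.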